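`C/[CH:5]=[N+:6](/C)[O-:4].CCC/[CH:3]=[CH:8]\C`

Five atoms make up the ring in which the bonds change: C5, N6 and O4 of one partner, C3 and C8 of the other. The step as drawn is `C/[CH:5]=[N+:6](/C)[O-:4].CCC/[CH:3]=[CH:8]\C>>CCC[C@H:3]1[C@H:5](C)[N:6](C)[O:4][C@H:8]1C`. As drawn, from left to right, this step is a 1,3-dipolar cycloaddition of a nitrone to an alkene. In the nitrone `C/[CH:5]=[N+:6](/C)[O-:4]`, C5 carries a methyl group and one hydrogen and is doubly bonded to N6; N6 carries another methyl group and a formal positive charge and is singly bonded to O4, which holds a formal negative charge. In the alkene `CCC/[CH:3]=[CH:8]\C`, C3 and C8 share the double bond; C3 carries a propyl group and one hydrogen, C8 a methyl group and one hydrogen. The drawing joins C5 to C3 and O4 to C8: two bonds form, C5-C3 and O4-C8, and a ring of five atoms closes in `CCC[C@H:3]1[C@H:5](C)[N:6](C)[O:4][C@H:8]1C`, running C3, C5, N6, O4, C8 and back to C3. C5-N6 drops to a single bond, and C3-C8 drops to a single bond. The drawn product has no formal charges, and its ring bears a propyl group on C3 and methyl groups on C5, N6 and C8. C3, C5 and C8 are its three stereocentres. The transition state has the endo shape, with the methyl group on the alkene as reference.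

Two conventions apply from here on. Unless the sentence names something else, read every energy as electronic energy at B3LYP-D3(BJ)/def2-SVP in the gas phase and every barrier as measured from the complex of the two partners. Bond orders are Wiberg bond orders in the IAO basis. The atoms to watch are the pairs C5 with C3 and O4 with C8. In the calculation, once 2% of the stretch of the path in which the bonds change lies behind, the electronic energy at B3LYP-D3(BJ)/def2-SVP in the gas phase has come to 7.7 kcal/mol above the complex of the two partners; C5-C3 measures 2.69 Å (bond order 0.05), O4-C8 measures 2.55 Å (0.06).

Where does the transition state lie? 48% of the stretch of the path in which the bonds change lies before the transition state. How high is the barrier there? The calculation gives a barrier of 18.5 kcal/mol above the complex of the two partners, in electronic energy at B3LYP-D3(BJ)/def2-SVP in the gas phase. Beside it stands a barrier of 22.3 kcal/mol above the complex of the two partners, in electronic energy at ωB97M-V/def2-TZVP//B3LYP-D3(BJ)/def2-SVP in the gas phase. How far have the bond changes come at that point? Judged by how far the bond changes have come at the transition state, 39% on average (under 40% early, over 60% late), the transition state is early; the per cent of the stretch says where it lies on the way, which is another measure. Along the path the bonds change in one stage.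

On the product side of the transition state, attention returns to C5 with C3 and O4 with C8. Along the computed path, once 98% of the stretch of the path in which the bonds change lies behind, the electronic energy at B3LYP-D3(BJ)/def2-SVP in the gas phase has come to 11.2 kcal/mol below the complex of the two partners; C5-C3 measures 1.62 Å (bond order 0.93), O4-C8 measures 1.59 Å (0.85). At 98% of that stretch the path is not yet at its end: the energy there lies 6.9 kcal/mol above the minimum at the product end of the path. The step has a reaction energy that comes to -18.1 kcal/mol between the minima at the two ends of the path, in electronic energy at B3LYP-D3(BJ)/def2-SVP in the gas phase.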